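In `COC(=O)[CH2:3][CH2:1][O:6][C:5](C(F)(F)F)=[O:9]>>COC(=O)[CH:3]=[CH2:1].FC(F)(F)[C:5](=[O:6])[OH:9]`, a methyl ester group sits on C3, the methylene carbon next to C1, and C1 carries O6, the single-bonded oxygen of a trifluoroacetate group, whose carbonyl carbon C5 bears a trifluoromethyl group and a double bond to O9. As drawn, from left to right, this step is an ester pyrolysis (syn elimination of an acid from a carboxylic or carbonic ester). The left side is the one molecule `COC(=O)[CH2:3][CH2:1][O:6][C:5](=[O:9])C(F)(F)F`, which holds both ester groups on the two-carbon chain C3-C1. The right side holds two molecules: methyl acrylate, `[CH2:1]=[CH:3]C(=O)OC`, and trifluoroacetic acid, `[O:6]=[C:5]([OH:9])C(F)(F)F`. The H3-C3 bond breaks, and H3 passes from C3 to O9, where H3-O9 is the new bond. The C1-O6 bond breaks as well, which parts the two molecules of the right side. C3-C1 rises to a double bond, the carbon-carbon double bond of methyl acrylate. In the acid, O6-C5 rises to a double bond and C5-O9 drops to a single bond, with O6 as the carbonyl oxygen and O9 as the hydroxyl oxygen. At the transition state, C3, C1, O6, C5, O9 and H3 form a ring of six atoms. The arrangement there is s-cis: the non-reacting carbonyl group on C3 has its oxygen on the same side of its bond to C3 as the forming double bond C3-C1. Both levels are run on one set of geometries, from B3LYP-D3(BJ)/def2-SVP; the energies are electronic, in the gas phase; by reaction energy is meant the difference between the separate, relaxed molecules of the two sides. At B3LYP/def2-SVP this step's reaction energy is 15.5 kcal/mol; at B3LYP-D3(BJ)/def2-SVP it is 20.9 kcal/mol: a shift of +5.4 kcal/mol. Among the 220 steps counted for this class, the shift has a median of +4.8 kcal/mol, eight of ten from +3.9 kcal/mol to +6.5 kcal/mol; this step is among those counted and lies inside that span. For a further step in this class, the estimate of the reaction energy at B3LYP-D3(BJ)/def2-SVP is the value at B3LYP/def2-SVP plus 4.8 kcal/mol, usually to within 1.7 kcal/mol, as far as that span reaches from the median; the margin is on the shift between the two levels alone, not on how accurate either level is. For this step the rule yields 15.5 kcal/mol plus 4.8 kcal/mol, that is 20.3 kcal/mol, against 20.9 kcal/mol at B3LYP-D3(BJ)/def2-SVP, 0.6 kcal/mol away, inside the margin.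

How often such an estimate holds was counted on some computed cases of the class; for further cases it may hold less often.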